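The question is how far the barrier of this step differs from level to level when the structures stay as optimised at B3LYP-D3(BJ)/def2-SVP.

The drawing names the groups on the reacting atoms: `Fc1c(F)c(F)c([N:6]=[N+:1]=[N-:7])c(F)c1F.FC(F)C[C:3]#[CH:5]>>Fc1c(F)c(F)c(-[n:6]2[n:1][n:7][c:3](CC(F)F)[cH:5]2)c(F)c1F`. On the left, N6 carries a six-membered carbon ring with five fluorine atoms. N1 stands in the middle of the chain of three nitrogens with a formal positive charge, and N7 is its open end with a formal negative charge. In the other molecule, C3 carries a methylene group that leads on to a difluoromethyl group, while C5 is the end of the triple bond and carries only its hydrogen. On the right, N6 is bonded to C5 and N7 to C3, so a five-membered ring closes from N6, N1, N7, C3 and C5. Two bonds form, N6-C5 and N7-C3. The fluorinated ring stays on N6, the methylene group stays on C3, and C5 keeps its hydrogen between N6 and C3.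

The step drawn here, read from left to right, is a 1,3-dipolar cycloaddition of an azide to an alkyne.

The saddle point and the minima on both sides were optimised at the level named above, and every other level is a single point on those geometries. What does each of these levels do to the barrier? And what reaction energy does each of them give?

What follows is electronic energy at B3LYP-D3(BJ)/def2-SVP in the gas phase, with each barrier counted from the separated molecules, wherever nothing else is named.

Keeping the functional of the geometry and changing only the basis set, set against B3LYP-D3(BJ)/def2-SVP, B3LYP-D3(BJ)/6-31G(d)//B3LYP-D3(BJ)/def2-SVP lowers the barrier, counted from the separated molecules, by 1.3 kcal/mol; both barriers are in electronic energy in the gas phase. With a further basis set on that functional, set against B3LYP-D3(BJ)/def2-SVP, B3LYP-D3(BJ)/def2-TZVP//B3LYP-D3(BJ)/def2-SVP raises the barrier, counted from the separated molecules, by 3.9 kcal/mol; both barriers are in electronic energy in the gas phase. With a second functional, set against B3LYP-D3(BJ)/def2-SVP, M06-2X/6-31G(d)//B3LYP-D3(BJ)/def2-SVP raises the barrier, counted from the separated molecules, by 4.6 kcal/mol; both barriers are in electronic energy in the gas phase. With a third functional, set against B3LYP-D3(BJ)/def2-SVP, ωB97X-D/6-311+G(d,p)//B3LYP-D3(BJ)/def2-SVP raises the barrier, counted from the separated molecules, by 6.0 kcal/mol; both barriers are in electronic energy in the gas phase. On that third functional with its other basis set, set against B3LYP-D3(BJ)/def2-SVP, ωB97X-D/def2-TZVP//B3LYP-D3(BJ)/def2-SVP raises the barrier, counted from the separated molecules, by 8.6 kcal/mol; both barriers are in electronic energy in the gas phase.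

How high is the barrier itself at each level? With the saddle point and the minima on both sides kept as optimised at B3LYP-D3(BJ)/def2-SVP, the barrier in electronic energy above the separated molecules in the gas phase comes to 11.5 kcal/mol at B3LYP-D3(BJ)/def2-SVP, 10.2 kcal/mol at B3LYP-D3(BJ)/6-31G(d), 15.4 kcal/mol at B3LYP-D3(BJ)/def2-TZVP, 16.1 kcal/mol at M06-2X/6-31G(d), 17.5 kcal/mol at ωB97X-D/6-311+G(d,p) and 20.1 kcal/mol at ωB97X-D/def2-TZVP.

Now the reaction energies, in the same order. The step carries a -71.4 kcal/mol reaction energy at B3LYP-D3(BJ)/def2-SVP in the gas phase, in electronic energy, between the separate, relaxed molecules of the two sides. The first single point on the geometry's functional gives a -73.4 kcal/mol reaction energy at B3LYP-D3(BJ)/6-31G(d)//B3LYP-D3(BJ)/def2-SVP in the gas phase, in electronic energy, between the separate, relaxed molecules of the two sides. The other basis set on that functional gives a -63.6 kcal/mol reaction energy at B3LYP-D3(BJ)/def2-TZVP//B3LYP-D3(BJ)/def2-SVP in the gas phase, in electronic energy, between the separate, relaxed molecules of the two sides. With the second functional the calculation arrives at a -76.5 kcal/mol reaction energy at M06-2X/6-31G(d)//B3LYP-D3(BJ)/def2-SVP in the gas phase, in electronic energy, between the separate, relaxed molecules of the two sides. The third functional yields a -72.9 kcal/mol reaction energy at ωB97X-D/6-311+G(d,p)//B3LYP-D3(BJ)/def2-SVP in the gas phase, in electronic energy, between the separate, relaxed molecules of the two sides. Its other basis set yields a -70.8 kcal/mol reaction energy at ωB97X-D/def2-TZVP//B3LYP-D3(BJ)/def2-SVP in the gas phase, in electronic energy, between the separate, relaxed molecules of the two sides.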